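Read off the drawing, the groups beside the reacting atoms are two methoxy groups on boron, a methyl group on an alkene carbon and a trifluoromethyl group on a carbonyl carbon: `CO[B:2](OC)[CH2:9]/[CH:8]=[CH:5]\C.FC(F)(F)[CH:3]=[O:7]>>CO[B:2](OC)[O:7][C@H:3](C(F)(F)F)[C@H:5](C)[CH:8]=[CH2:9]`.

The step drawn here, read from left to right, is an allylboration of an aldehyde.

On the left stands `CO[B:2](OC)[CH2:9]/[CH:8]=[CH:5]\C`, a boronic ester. Its boron atom B2 bears the two methoxy groups and the methylene carbon C9. C9 is joined to C8, and C8 carries a double bond to C5, which bears a hydrogen and the methyl group. That double bond is drawn cis, with C9 and the methyl group on the same side. Beside it stands `FC(F)(F)[CH:3]=[O:7]`, trifluoroacetaldehyde: C3 bears one hydrogen and the trifluoromethyl group and is double-bonded to O7.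

Two bonds form in this step: C5-C3 joins the alkene carbon that bears the methyl group to the carbonyl carbon, and B2-O7 joins boron to the carbonyl oxygen. One bond breaks: C9-B2 is lost. Three other bonds change their order: C8-C9 rises to a double bond, C5-C8 drops to a single bond, and O7-C3 drops to a single bond. At the saddle point the reacting atoms B2, C9, C8, C5, C3 and O7 form a ring of six atoms, a boat.

In the product, `CO[B:2](OC)[O:7][C@H:3](C(F)(F)F)[C@H:5](C)[CH:8]=[CH2:9]`, boron bears three oxygen atoms, and C8 and C9 make up a terminal vinyl group on C5. C3 and C5 are drawn as stereocentres.

The geometries come from B3LYP-D3(BJ)/def2-SVP; the barriers, electronic energies in the gas phase, count from the separated molecules. The barrier of this step: 11.9 kcal/mol at M06-2X/def2-TZVP; 13.6 kcal/mol at ωB97M-V/def2-TZVP; the move, +1.7 kcal/mol. Of its class 70 steps are computed alike: for them that move has a median of +2.2 kcal/mol, and eight of ten lie between +1.6 kcal/mol and +2.9 kcal/mol: this step lies inside that span. The barrier at M06-2X/def2-TZVP with the class's median added came within 0.7 kcal/mol of the barrier at ωB97M-V/def2-TZVP in eight of ten or more of these steps: allow for as much on a next step of the class. For this step too the sum came within the allowance: 14.1 kcal/mol, 0.5 kcal/mol from its barrier at ωB97M-V/def2-TZVP; without the median added the miss is 1.7 kcal/mol; this step is itself among the 70 steps counted.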